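`c1coc(/[CH:6]=[CH:2]/[CH:3]=[CH2:5])c1.O=C[CH:4]=[CH2:7]`

Two carbon-carbon bonds have to be made in this step, and none has to be broken outright. C5-C4 forms between the unsubstituted terminus of the diene and the carbon of the alkene that bears the aldehyde group. C6-C7 forms between the diene carbon that carries the furan ring and the methylene end of the alkene. Within the diene `[CH2:5]=[CH:3]/[CH:2]=[CH:6]/c1ccco1`, C5-C3 drops to a single bond and C2-C6 drops to a single bond, while C3-C2 rises to a double bond. In the alkene `[CH2:7]=[CH:4]C=O`, C4-C7 drops to a single bond. The product `O=C[C@H:4]1[CH2:5][CH:3]=[CH:2][C@@H:6](c2ccco2)[CH2:7]1` is a cyclohexene with the furan ring on C6 and the aldehyde group on C4. At the saddle point the reacting atoms form a ring of six atoms; the diene is s-cis and the approach is endo.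

The saddle point and the minima on both sides were optimised at B3LYP-D3(BJ)/def2-SVP, and every other level treated below is a single point on those geometries. Two things are open. How high is the barrier at each of the levels? By how much does each value differ from that of the geometry's own level?

On convention, energies are given in electronic energy at B3LYP-D3(BJ)/def2-SVP in the gas phase, unless something else is named, and a barrier is counted from the separated molecules. With the geometries fixed in this way, the barrier in electronic energy above the separated molecules in the gas phase, always with the saddle point and the minima on both sides as optimised at B3LYP-D3(BJ)/def2-SVP, comes to 12.6 kcal/mol at B3LYP-D3(BJ)/def2-SVP, 16.6 kcal/mol at B3LYP-D3(BJ)/def2-TZVP, 15.7 kcal/mol at M06-2X/6-311+G(d,p), 17.6 kcal/mol at M06-2X/def2-TZVP, 18.1 kcal/mol at ωB97M-V/def2-TZVP and 18.0 kcal/mol at ωB97X-D/6-311+G(d,p).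

The energy of the reaction is a separate matter, and a single value is quoted for it. The cycloaddition has a reaction energy in electronic energy between the separate, relaxed molecules of the two sides at B3LYP-D3(BJ)/def2-SVP in the gas phase that comes to -38.2 kcal/mol.

The shifts come next, in the order already used for the barriers. Where only the basis set is exchanged, in electronic energy in the gas phase, the change from B3LYP-D3(BJ)/def2-SVP to B3LYP-D3(BJ)/def2-TZVP//B3LYP-D3(BJ)/def2-SVP raises the barrier, counted from the separated molecules, by 4.0 kcal/mol. For the two levels built on the next functional, in electronic energy in the gas phase, the change from B3LYP-D3(BJ)/def2-SVP to M06-2X/6-311+G(d,p)//B3LYP-D3(BJ)/def2-SVP raises the barrier, counted from the separated molecules, by 3.1 kcal/mol, and in electronic energy in the gas phase, the change from B3LYP-D3(BJ)/def2-SVP to M06-2X/def2-TZVP//B3LYP-D3(BJ)/def2-SVP raises the barrier, counted from the separated molecules, by 5.0 kcal/mol. Two levels remain. For one of them, in electronic energy in the gas phase, the change from B3LYP-D3(BJ)/def2-SVP to ωB97M-V/def2-TZVP//B3LYP-D3(BJ)/def2-SVP raises the barrier, counted from the separated molecules, by 5.6 kcal/mol. For the other, in electronic energy in the gas phase, the change from B3LYP-D3(BJ)/def2-SVP to ωB97X-D/6-311+G(d,p)//B3LYP-D3(BJ)/def2-SVP raises the barrier, counted from the separated molecules, by 5.4 kcal/mol.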